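Which bonds have to be made in `COC(=O)[C:8](S(C)(=O)=O)=[N+:3]=[N-:9].CC(=O)[C:1]#[CH:4]>>COC(=O)[C@:8]1(S(C)(=O)=O)[N:3]=[N:9][C:1](C(C)=O)=[CH:4]1`: is it C8-C4 and N9-C1, and does anything break?

The step drawn here, read from left to right, is a 1,3-dipolar cycloaddition of a diazo compound to an alkyne.

Yes, C8-C4 and N9-C1 are the two bonds that form, and no bond breaks outright. The first of them joins the diazo carbon to the alkyne carbon that bears hydrogen, and the second joins the terminal nitrogen to the alkyne carbon that bears the acetyl group. Now let us look at each molecule in turn. On the left stands the diazo compound `COC(=O)[C:8](S(C)(=O)=O)=[N+:3]=[N-:9]`. Its C8 carries a methyl ester group and a methylsulfonyl group, and a double bond joins it to N3. N3 is bonded to the terminal N9, with a formal positive charge on N3 and a formal negative charge on N9. Its partner is the alkyne `CC(=O)[C:1]#[CH:4]`, in which a triple bond joins C1 to C4. On the right stands a single molecule, `COC(=O)[C@:8]1(S(C)(=O)=O)[N:3]=[N:9][C:1](C(C)=O)=[CH:4]1`, with a five-membered ring that runs from C8 through N3, N9, C1 and C4 back to C8. C8-N3 drops to a single bond. C4-C1 drops to a double bond. The ring has a double bond between N3 and N9, and the formal charges of the diazo compound are absent from the product as drawn. C8 now has four single bonds, to the ester carbon, the sulfur, N3 and C4, and it is drawn with one specified configuration.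

Each reaction energy is taken between the separate, relaxed molecules of the two sides; electronic energies in the gas phase are used throughout; one set of geometries, optimised at B3LYP-D3(BJ)/def2-SVP, serves both levels. This step's reaction energy reads -54.4 kcal/mol at B3LYP-D3(BJ)/def2-SVP and -44.1 kcal/mol at B3LYP-D3(BJ)/def2-TZVP: a shift of +10.3 kcal/mol. For this class (479 counted steps), the median shift is +5.4 kcal/mol and eight of ten fall between +4.5 kcal/mol and +7.5 kcal/mol; this step, one of those counted, lies over that span. For a further step in this class, its reaction energy at B3LYP-D3(BJ)/def2-SVP plus 5.4 kcal/mol stands for the one at B3LYP-D3(BJ)/def2-TZVP, allowing 2.1 kcal/mol (how far that span reaches from its median); such a margin covers the move from one level to the other and says nothing of the error left at the second. For this step the rule yields -54.4 kcal/mol plus 5.4 kcal/mol, that is -49.0 kcal/mol; the value computed at B3LYP-D3(BJ)/def2-TZVP is -44.1 kcal/mol, 4.9 kcal/mol away, outside the margin.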